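Follow the step below along its path from the reactant end to the product end, and say where its transition state lies.

The step as drawn, starting from the reactant end, is `COC(OC)[C:2]([C-:4](S(C)(=O)=O)[N+:3](C)=[CH2:5])=[O:1]>>COC(OC)[C:2]1=[C:4](S(C)(=O)=O)[N:3](C)[CH2:5][O:1]1`. As drawn, from left to right, this step is a ring closure of an acyl azomethine ylide to a 4-oxazoline.

At the reactant end the atoms of interest form a chain that runs O1, C2, C4, N3, C5. O1 is the carbonyl oxygen on C2, and C2 also carries the dimethoxymethyl group. C4 bears the formal negative charge and the methylsulfonyl group. N3 bears the formal positive charge and a methyl group, and a double bond joins it to the methylene end, C5. O1 and C5 stand at the two ends of the chain, with no bond between them.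

Reading the product against this, the new bond is C5-O1, and it closes a ring. The drawn product has a five-membered ring holding one oxygen and one nitrogen, and it carries no formal charges. In the product O1 is bonded to both C2 and C5, and N3 to both C4 and C5. In the same step N3-C5 drops to a single bond, C2-O1 drops to a single bond, and C4-C2 rises to a double bond. The methyl group on N3 and the methylsulfonyl group on C4 stay in place.

What the drawings leave open is the height of the path and the place of its summit. Throughout, unless the sentence names something else, read every energy as electronic energy at B3LYP-D3(BJ)/def2-SVP in the gas phase and every barrier as measured from the minimum at the reactant end of the path. Likewise, bond orders are Wiberg bond orders in the IAO basis.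

The pair of atoms to watch along the path is C5 and O1. At these two ends of the chain, the point at 23% of the stretch of the path in which the bonds change has an electronic energy at B3LYP-D3(BJ)/def2-SVP in the gas phase of 4.1 kcal/mol above the minimum at the reactant end of the path, with 2.27 Å for C5-O1 (bond order 0.20).

Where does the transition state lie? The transition state comes at 54% of the stretch of the path in which the bonds change. How high is the barrier? The calculation gives a 6.0 kcal/mol barrier at B3LYP-D3(BJ)/def2-SVP in the gas phase, in electronic energy, above the minimum at the reactant end of the path, with a 3.6 kcal/mol barrier at ωB97M-V/def2-TZVP//B3LYP-D3(BJ)/def2-SVP in the gas phase, in electronic energy, above the minimum at the reactant end of the path right beside it. Is this transition state early or late? Early or late is judged here by the bond order: the forming bond has come 39% of its way at the transition state (early under 40%, late over 60%), which makes it early; the place on the way, in per cent of the stretch, is a second measure. Along the path the bonds change in one stage.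

At what point of the stretch is C5-O1 halfway through its change? C5-O1 reaches half of its change at 62% of the stretch of the path in which the bonds change.

Look again at C5-O1: the point at 97% of the stretch of the path in which the bonds change has an electronic energy at B3LYP-D3(BJ)/def2-SVP in the gas phase of 2.8 kcal/mol below the minimum at the reactant end of the path, with 1.50 Å for C5-O1 (bond order 0.85).

The path goes on beyond the point at 97% of that stretch: the energy there is still 2.2 kcal/mol above the minimum at the product end of the path. The step comes out with a reaction energy of -5.0 kcal/mol at B3LYP-D3(BJ)/def2-SVP in the gas phase, in electronic energy, between the minima at the two ends of the path.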